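In `CC(C)=[N:9][O:6][CH3:2]>>CC(C)=[N+:9]([O-:6])[CH3:2]`, the methyl carbon C2 sits on O6, O6 sits on N9, and N9 is double-bonded to a carbon that bears two methyl groups. A class here gathers steps in which the same bonds change; in this step a carbon-nitrogen bond forms and a carbon-oxygen bond breaks; its fellow members are steps that start from one molecule, from two public data sets, recomputed here. For the class it counts which bonds change and which of them share an atom, nothing else in the molecule; no member has more than 10 non-hydrogen atoms. The reactant is the methyl ether of acetone oxime, an acyclic molecule with six non-hydrogen atoms and no formal charge on any of them. C2 carries three hydrogens, and its one bond to a non-hydrogen atom is the bond to O6. O6 has two neighbours, C2 and N9, and N9 has two neighbours, O6 and the carbon of the double bond. Each of the two methyl groups on that carbon stands two bonds from N9. Neither O6 nor N9 carries a hydrogen. C2 is the atom common to both changes: C2-O6 breaks and C2-N9 forms, in the same step. O6 and N9 are bonded to each other in the reactant, so the atom parted from C2 and the atom newly joined to C2 are direct neighbours. One molecule is drawn on each side, and the two are isomers. The product is a nitrone: C2-N9 is the new bond, N9 bears the methyl group of C2 and a formal positive charge, and O6, now bonded to N9 alone, bears a formal negative charge. B3LYP-D3(BJ)/def2-SVP for energies, geometries and harmonic frequencies alike, an ideal gas at 298.15 K and 1 atm; in this class one molecule passes through the saddle point, and barriers count from the minimum at the reactant end of the path. A free energy of activation holds more than the electronic barrier: the changes in zero-point energy and thermal enthalpy, and the entropy change times minus the temperature. For this step the calculation gives 76.1 kcal/mol in electronic energy and 74.3 kcal/mol in free energy: its correction is -1.8 kcal/mol. -1.6 kcal/mol is the median correction over 111 of the class's steps, and -2.4 kcal/mol to -0.5 kcal/mol holds four in five of them; the step told here lies inside that range. With 1.6 kcal/mol taken off, the electronic barrier met the barrier in free energy within 1.1 kcal/mol in at least four of five counted steps; the same serves for a further step of the class. On this step the rule predicts 74.5 kcal/mol, the calculation finds 74.3 kcal/mol, 0.2 kcal/mol away, inside the margin.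

How often such an estimate holds was counted on some computed cases of the class; for further cases it may hold less often.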